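Could you walk me through `CC(=O)[C:8]1=[CH:1][C@H:7](C)[C:5](=[O:4])[CH2:6]1>>CC(=O)[C:8](/[CH:1]=[CH:7]/C)=[CH2:6].[C-:5]#[O+:4]`: what does its transition state look like, and how high is the barrier?

The forecaster pictured C5 leaving the ring with its oxygen as carbon monoxide. It reasoned that C6-C5 and C7-C5 would break in one motion. The forecaster argued that the electrons left behind would pair up with the C8-C1 double bond to give a conjugated diene.

Let us read the drawing slowly, because everything else rests on it. The reactant is drawn as a five-membered ring. C8 bears the acetyl group and is double-bonded to C1. C7 bears the methyl group and is the stereocentre. C5 is the carbonyl carbon, double-bonded to O4, and C6 is a methylene. Across the arrow, C7-C5 and C6-C5 break, C7-C1 and C8-C6 each rise to a double bond, and C1-C8 drops to a single bond. C5 and O4 leave as carbon monoxide, drawn with a triple bond. The step drawn here, read from left to right, is a cheletropic loss of carbon monoxide from a cyclic ketone to a diene.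

Now follow the forecast a little further. The forecaster reasoned that two strong carbon-carbon single bonds would have to be nearly cleaved before the conjugation and the carbon-oxygen triple bond could pay back. The forecaster thought the methyl group on C7 should stabilise the partial radical or carbanion character at that carbon (true for a radical, but mistaken for a carbanion, which a methyl group tends to destabilise). The acetyl group on C8 should extend conjugation in the forming diene. Both effects would push the barrier below that of a bare ring. The forecaster expected C7-C5 to be the more stretched bond, because C7 carries the methyl group and the stereocentre. C6-C5 should lag slightly, being attached to a plain methylene. Both bonds should be well past a normal single-bond length and still short of fully broken. The forecaster judged that bond breaking and conjugation gain would balance, so that the transition state would be central.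

Now open the calculation, and take the two breaking bonds one at a time. On the side of the methyl-bearing carbon, the optimised structures have C7-C5 measuring 1.54 Å at the reactant end of the path and C7-C5 measuring 2.25 Å at the transition state. The forecast of 2.28 Å for C7-C5 is 0.03 Å longer than the calculated value and counts as a hit. On the methylene side, the computed path has C6-C5 measuring 1.53 Å at the reactant end of the path and C6-C5 measuring 2.01 Å at the transition state. For this second bond, the forecast of 2.12 Å for C6-C5 is 0.11 Å longer than the calculated value and counts as a hit.

Next, look at the motion across the saddle point, which has a single imaginary frequency of 488i cm-1. In that mode, C7-C5 makes up 27% of the stretching of the two breaking bonds in the imaginary mode. Its partner's part is the remainder: C6-C5 makes up 73% of the stretching of the two breaking bonds in the imaginary mode. The path runs in one stage.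

A word on terms before we weigh the bonds: by bond order is meant the Wiberg bond order in the IAO basis, by charge the IAO charge, at B3LYP-D3(BJ)/def2-SVP. The two breaking bonds stand at a bond order of 0.32 for C7-C5 at the transition state and a bond order of 0.47 for C6-C5. The three bonds of the diene frame show a bond order of 1.46 for C7-C1, a bond order of 1.34 for C8-C6 and a bond order of 1.35 for C1-C8. The departing carbonyl has a bond order of 2.26 for C5-O4. Its carbon also changes in charge, with 0.39 e on C5 at the reactant end of the path and 0.21 e on C5 at the transition state.

Put those bond orders on a scale from one end of the path to the other. For the first of the pair, C7-C5 has made 66% of its change in bond order. For the second, C6-C5 has made 51% of its change in bond order. The two breaking bonds have made 59% of their change in bond order on average. Turning to the look of the saddle point, the blind forecast that the transition state would be central holds: the transition state is central.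

That leaves the energies, and here you need the convention: barriers are counted from the minimum at the reactant end of the path; unless something else is named they are given in free energy (harmonic, 1 atm), in the gas phase, at ωB97M-V/def2-TZVP//B3LYP-D3(BJ)/def2-SVP. For the whole step, the calculation has a reaction energy in free energy (harmonic, 1 atm) between the minima at the two ends of the path at ωB97M-V/def2-TZVP//B3LYP-D3(BJ)/def2-SVP in the gas phase that comes to 14.5 kcal/mol. Two continuum media give a view of the surroundings. Going from the gas phase to the SMD (solvation model based on density) continuum model of toluene at B3LYP-D3(BJ)/def2-SVP, in electronic energy, raises the barrier, counted from the reactant at its lowest located minimum, by 2.5 kcal/mol. Going from the gas phase to the SMD (solvation model based on density) continuum model of acetonitrile at B3LYP-D3(BJ)/def2-SVP, in electronic energy, raises the barrier, counted from the reactant at its lowest located minimum, by 3.4 kcal/mol. Now for the climb itself, which you asked about: the barrier in free energy (harmonic, 1 atm) above the minimum at the reactant end of the path in the gas phase, always with the saddle point and the minima on both sides as optimised at B3LYP-D3(BJ)/def2-SVP, comes to 46.0 kcal/mol at B3LYP-D3(BJ)/def2-SVP, 44.1 kcal/mol at B3LYP-D3(BJ)/6-31G(d), 47.8 kcal/mol at M06-2X/6-31G(d), 48.8 kcal/mol at PBE0-D3(BJ)/def2-TZVP and 48.7 kcal/mol at ωB97M-V/def2-TZVP. The blind forecast of 46.0 kcal/mol for the barrier in free energy (harmonic, 1 atm) above the minimum at the reactant end of the path at ωB97M-V/def2-TZVP//B3LYP-D3(BJ)/def2-SVP in the gas phase lies 2.7 kcal/mol under the calculated value.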